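The question is what happens along the path of the step `COC[C@H]1C[C@@:2]2(C(=O)OC)[CH:4]=[CH:3][C@@H:6]1[O:9][C:8]2=O>>COC[C@H]1C[C:2](C(=O)OC)=[CH:4][CH:3]=[CH:6]1.O=[C:8]=[O:9]`, in which sequence its bonds change, and how high its barrier is.

The reactant is built on a six-membered carbon ring spanned by a two-atom bridge. C2 carries the ester group and is bonded to C8, the carbonyl carbon of the bridge. C6 carries O9, the other end of that bridge, and the ring carbon next to C6 carries the methoxymethyl group. C4 and C3 are the two carbons of the double bond that lies between C2 and C6. As drawn, from left to right, this step is a retro-Diels-Alder loss of carbon dioxide from the bicyclic adduct of a 2-pyrone and an alkene. As drawn, C2-C8 and C6-O9 break, and C8 leaves with O9 and its carbonyl oxygen as carbon dioxide. O9-C8 rises to a double bond. In the ring, C2-C4 rises to a double bond, C3-C6 rises to a double bond, and C4-C3 drops to a single bond.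

The forecaster expected C2-C8 and C6-O9 to break in one event, in a single stage with no intermediate. It reasoned that C6-O9 should go first, because that carbon-oxygen bond would be the more polar of the two. Stretching it should give the bridge carboxylate-like character, and C6 should take on allylic cation character next to the C4-C3 double bond. Breaking C2-C8 first would put negative charge on the bridge carbon side less favourably, so the forecaster expected that bond to lag. The forecaster judged the loss of carbon dioxide to be close to thermoneutral, so it expected a transition state central along the path. It guessed the barrier from what such a loss should need.

Now to the path: what follows is electronic energy at B3LYP-D3(BJ)/def2-SVP in the gas phase wherever nothing else is named, with each barrier counted from the minimum at the reactant end of the path. The charges are IAO charges and the bond orders are of Wiberg's kind, in the IAO basis. The two bonds to watch are C2-C8 and C6-O9: 25% into the stretch of the path in which the bonds change, the electronic energy at B3LYP-D3(BJ)/def2-SVP in the gas phase stands at 20.5 kcal/mol above the minimum at the reactant end of the path; C2-C8 is 1.62 Å long (bond order 0.82), C6-O9 is 1.88 Å long (0.62).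

Where does the transition state lie? The transition state comes at 50% of the stretch of the path in which the bonds change. The blind forecast that the transition state would be central holds: judged by how far the bond changes have come at the transition state, 54% on average (under 40% early, over 60% late), the transition state is central; the per cent of the stretch says where it lies on the way, which is another measure.

How high is the barrier? The calculation gives a barrier of 35.8 kcal/mol in electronic energy above the minimum at the reactant end of the path at ωB97M-V/def2-TZVP//B3LYP-D3(BJ)/def2-SVP in the gas phase, and beside it stands a barrier of 28.8 kcal/mol in electronic energy above the minimum at the reactant end of the path at B3LYP-D3(BJ)/def2-SVP in the gas phase. The blind forecast of 31.0 kcal/mol for the barrier in electronic energy above the minimum at the reactant end of the path at B3LYP-D3(BJ)/def2-SVP in the gas phase lies 2.2 kcal/mol over the calculated value.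

Do the two bonds change together or one after the other? C6-O9 reaches half of its change at 39% of the stretch of the path in which the bonds change, and C2-C8 reaches half of its change at 57% of that stretch. The blind forecast that C6-O9 would change before C2-C8 along the path holds: along the path C2-C8 lags behind C6-O9. On the form of the profile, the forecast that the path would run in one stage holds: the path has a single stage.

Next, C2-C8 and C6-O9 once more: 97% into the stretch of the path in which the bonds change, the electronic energy at B3LYP-D3(BJ)/def2-SVP in the gas phase stands at 8.0 kcal/mol above the minimum at the reactant end of the path; C2-C8 is 2.39 Å long (bond order 0.08), C6-O9 is 2.41 Å long (0.03). The point at 97% of that stretch is not the path's end: its energy stands 22.3 kcal/mol above the minimum at the product end of the path. The whole step comes out with a reaction energy of -14.3 kcal/mol in electronic energy between the minima at the two ends of the path at B3LYP-D3(BJ)/def2-SVP in the gas phase. At this level, the loss of carbon dioxide lies further downhill than the forecaster's guess of close to thermoneutral.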